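`N(c1c(c(=O)c1=O)[N:4]1[CH2:1][C@H:5]([CH2:3][CH2:6][CH2:7]1)[CH2:2]c1ccccc1)S(=O)(c1c(noc1C)C)=O`

You asked what moves in this molecule. Every bond and the stereocentre at C5 stay the same on both sides of the step, and only the fold of a ring changes. Here is the molecule: `N(c1c(c(=O)c1=O)[N:4]1[CH2:1][C@H:5]([CH2:3][CH2:6][CH2:7]1)[CH2:2]c1ccccc1)S(=O)(c1c(noc1C)C)=O`. What happens here is a piperidine ring passing out of its chair. Read that ring off the drawing by walking around it: N4-C1-C5-C3-C6-C7, and then from C7 back to N4. C5 is the only ring carbon with a substituent, a benzyl group attached through C2, while C1, C3, C6 and C7 are plain methylene groups. Outside the ring, N4 is bonded to a carbon of the dione ring, whose neighbouring carbon carries the sulfonamide nitrogen, and that group leads on to the isoxazole with its methyl groups. All of this sits outside the moving part and simply rides along. The figures below have a single origin. The origin of geometries and energies is OrbMol v2, which is a neural network potential. The drawing leaves several things open. Which way does the benzyl group point at the start? The chair is the one in which C2 on C5 is equatorial. Between which forms does the ring travel? From the chair the ring goes over to a boat-like form. How deep is the fold along the way? At the top of the barrier the total pucker of the ring comes to 0.60 Å; it is 0.55 Å in the chair and 0.75 Å in the boat-like form. Does N4 change its shape, given its bond to the dione ring? The sum of the three bond angles at N4 moves from about 360° through 360° at the top of the barrier to about 360°. The potential approximates ωB97M-V/def2-TZVPD. Now for the energies: what does the step cost? Energies are gas-phase electronic energy, measured from the first minimum. The ring makes a climb of 8.6 kcal/mol to the saddle point. The path started from a single initial conformer. The step ends 4.8 kcal/mol above its start. The ring then faces a barrier of 3.8 kcal/mol for the way back. The step ends before the opposite chair, which was not calculated.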